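In `c1ccc([C:1]#[N+:2][N-:6][CH:3]=[O:5])cc1>>c1ccc(-[c:1]2[o:5][cH:3][n:6][n:2]2)cc1`, the bond to be made is C1-O5, and no bond is drawn as broken: C1-O5 closes a five-membered ring of C1, N2, N6, C3 and O5, while in the same step the C1-N2 triple bond becomes a double bond, C3-O5 drops to a single bond and N6-C3 rises to a double bond. The reactant is an open chain with two formal charges of opposite sign and no net charge. A phenyl group sits on C1, whose only other neighbour is N2. N2 carries the positive charge, and N6, the next atom along the chain, carries the negative one. N6 bears a formyl group, made up of C3, its hydrogen and O5, which places the oxygen at the opposite end of the chain from C1. The product is a neutral ring: C1 now bears O5 next to the phenyl group, and the formal charges on N2 and N6 are gone.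

The numbers of 30 reactions of our own computing, each, as drawn, a ring closure of an N-acyl nitrile imine to a 1,3,4-oxadiazole, stand together on a card (a summary in numbers, counted over reactions of one class) of this reaction's class; all of them start from a nitrile imine whose nitrile carbon bears a carbon group and whose end nitrogen bears an acyl group, an alkoxycarbonyl group or a carbonyl group with a group bound through sulfur. The setting: electronic energy, ωB97M-V/def2-TZVP//B3LYP-D3(BJ)/def2-SVP, the gas phase; a barrier is measured from the minimum at the reactant end of the path. 4.9 kcal/mol is the card's median barrier, and 4.3 kcal/mol to 5.7 kcal/mol holds eight of ten of its barriers. For a member left out, the estimate by the others' median lies 0.6 kcal/mol from its calculated barrier on the mean; it comes within two kcal/mol for 93% of the members. This reaction's own estimate, made without it, is 4.9 kcal/mol. The calculation on this reaction itself puts the barrier at 4.9 kcal/mol. That lies inside the span of the card's middle eight tenths. The estimate meets the calculated barrier to the tenth; the card's mean error is 0.6 kcal/mol. At the saddle point, the card has C1-O5 between 2.26 Å and 2.33 Å in eight of ten reactions and estimates 2.32 Å; calculated: 2.32 Å.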